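`N(C(=O)[CH2:2][C@H:5]1[CH2:6][C@@H:8]([O:9][C@H:1]([CH3:3])[CH2:4]1)[CH3:7])c1c2c(cc(c1)-c1cnc(c(c1)NS(C)(=O)=O)OC)COC2`

I start with the ring that moves: C4-C1-O9-C8-C6-C5, six-membered, with O9 as its only oxygen. `N(C(=O)[CH2:2][C@H:5]1[CH2:6][C@@H:8]([O:9][C@H:1]([CH3:3])[CH2:4]1)[CH3:7])c1c2c(cc(c1)-c1cnc(c(c1)NS(C)(=O)=O)OC)COC2` The step is a tetrahydropyran ring moving out of its chair. I see the methyl group C3 on C1 and the methyl group C7 on C8, one on each side of O9. A neural network potential named OrbMol v2 yielded both geometries and energies. I look across the ring from O9 and find C5. It carries C2, a methylene leading to an amide carbonyl. C4 and C6 are bare methylenes flanking C5. Past the amide nitrogen I find a benzene ring fused to a five-membered ring with an oxygen, then a pyridine with a methoxy group and a methyl sulfonamide. Those groups hang outside the moving ring. The drawing fixes the configuration at C1, C5 and C8, yet it gives me no shape. Which way do C3, C7 and C2 point at the start? The chair is the one in which C3 on C1 is axial, C7 on C8 is axial and C2 on C5 is equatorial. The path starts from this chair, which need not be the lower one. What does the ring become, and how deep does it pucker? The ring starts as a chair and ends as a twist-boat. The ring's puckering amplitude goes from 0.53 Å in the chair to 0.57 Å at the saddle point and to 0.78 Å in the twist-boat. The potential was fitted to ωB97M-V with def2-TZVPD. What does the climb cost? The measure is gas-phase electronic energy, from the starting minimum. I find a saddle point 4.9 kcal/mol above the start. A single initial conformer lies behind the barrier. And the end against the start? End minus start is -0.9 kcal/mol, too little to call one the lower. Does my path go on past the twist-boat? The inverted chair lies beyond this step and was left out.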